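The bonds to be made and broken are read off the reaction as drawn, `COC[C:7]#[N+:3][N-:5][C:2](C)=[CH2:9]>>COC[C:7]1=[N:3][N:5]=[C:2](C)[CH2:9]1`. The step drawn here, read from left to right, is a 1,5-electrocyclisation of an N-vinyl nitrile imine. On the left stands an open chain: C7 carries a methoxymethyl group and is triple-bonded to N3, which bears a formal positive charge; N3 is joined to N5, which bears a formal negative charge; N5 is joined to C2, which carries a methyl group and is double-bonded to the methylene end C9. On the right stands a five-membered ring of C7, N3, N5, C2 and C9, with its two nitrogens adjacent. C7-C9 is the new bond, and it closes the ring; no atom leaves its partner. C2-C9 drops to a single bond, and N5-C2 rises to a double bond. C7-N3 is a double bond on the product side, where N3 and N5 carry no formal charge. By reaction energy is meant the difference between the reactant and the product, each at its lowest located minimum; the geometries come from B3LYP-D3(BJ)/def2-SVP and stay the same at both levels; the comparison is of electronic energies in the gas phase. From B3LYP-D3(BJ)/def2-SVP to ωB97M-V/def2-TZVP this step's reaction energy goes from -39.9 kcal/mol to -51.0 kcal/mol: the reaction energy shifts by -11.1 kcal/mol. For this class (153 counted steps), shifts run from -12.7 kcal/mol to -10.4 kcal/mol in eight cases of ten, with a median of -11.4 kcal/mol; this step, one of those counted, lies inside that span. For a further step in this class, the class's rule gives that step's reaction energy at ωB97M-V/def2-TZVP as the one at B3LYP-D3(BJ)/def2-SVP less 11.4 kcal/mol; 1.3 kcal/mol is the margin, that span's farthest reach from its median; such a margin covers the move from one level to the other and says nothing of the error left at the second. This step by the rule: -39.9 kcal/mol less 11.4 kcal/mol comes to -51.3 kcal/mol; the calculation at ωB97M-V/def2-TZVP has -51.0 kcal/mol, 0.3 kcal/mol away, inside the margin; taken over unchanged, the value at B3LYP-D3(BJ)/def2-SVP would lie 11.1 kcal/mol from the one at ωB97M-V/def2-TZVP.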